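`C/[C:6](=[N:7]/O)[C:1](=[O:5])[NH2:2]`

A methyl group and the oxime nitrogen N7, which bears a hydroxyl group, sit on C6, and bonded to C6 stands the amide carbon C1, which carries the carbonyl oxygen O5 and the amino nitrogen N2: `C/[C:6](=[N:7]/O)[C:1](=[O:5])[NH2:2]>>C[C:6]([N:7](O)[NH2:2])=[C:1]=[O:5]`. A nitrogen-nitrogen bond forms, a carbon-nitrogen bond breaks, a carbon-carbon single bond becomes a double bond and a carbon-nitrogen double bond becomes a single bond: this pattern the step shares with the other members of its class, steps that start from one molecule, all from a public data set, all recomputed alike. Of a structure only the changing bonds, and which of them have an atom in common, decide on membership; 9 non-hydrogen atoms is the largest member's size. The reactant `C/[C:6](=[N:7]/O)[C:1]([NH2:2])=[O:5]` holds an oxime and a primary amide in one molecule, joined through C1-C6. N7 is doubly bonded to C6, and N2 carries two hydrogens and is singly bonded to C1. N2 and N7 are linked through C1 and C6, and these two nitrogens stand on neighbouring carbons. In the step, the amino group passes from the amide carbon to the oxime nitrogen: C1-N2 breaks and N2-N7 forms. C6-N7 drops to a single bond, and C1-C6 rises to a double bond. At the saddle point C1, N2, N7 and C6 form a ring of four atoms, and O5 lies outside it. The product `C[C:6](=[C:1]=[O:5])[N:7]([NH2:2])O` is a ketene: C1 now bears double bonds to both O5 and C6. C6 bears the methyl group and N7, and N7 bears the hydroxyl group and the newly attached amino group. Geometries from B3LYP-D3(BJ)/def2-SVP; on them electronic energies in the gas phase, barriers from the minimum at the reactant end of the path. The barrier of this step: 89.1 kcal/mol at B3LYP/def2-SVP; 89.2 kcal/mol at B3LYP-D3(BJ)/def2-SVP; the move, +0.1 kcal/mol. Among the 67 steps of its class computed alike the median move is -0.4 kcal/mol; between -1.0 kcal/mol and 0.0 kcal/mol lie eight of ten: this step lies over the upper end of that span. The class's median move is small, -0.4 kcal/mol, so it is the allowance that counts; for a next step computed alike expect the barrier at B3LYP-D3(BJ)/def2-SVP within 0.6 kcal/mol of its barrier at B3LYP/def2-SVP plus the class's median: the sum lay that near in eight of ten or more of the steps counted. Taken as it is, this step's barrier at B3LYP/def2-SVP misses the one at B3LYP-D3(BJ)/def2-SVP by 0.1 kcal/mol; adding the median gives 88.7 kcal/mol and leaves 0.5 kcal/mol: within the allowance; on this step the median added makes the miss larger, not smaller; that allowance is the span's longer side from the median: a step can lie beyond the end nearer the median and within the allowance. This step is one of the 67 steps counted.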